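The forecaster thought first that the unaided carbonyl of a small aldehyde would make a poor partner for a diene.

The step as drawn is `COC/[CH:8]=[CH:7]/[CH:4]=[CH:9]/C.FC[CH:1]=[O:2]>>COC[C@@H:8]1[CH:7]=[CH:4][C@H:9](C)[O:2][C@H:1]1CF`. The step drawn here, read from left to right, is a hetero-Diels-Alder reaction of a diene with a heterodienophile. Partner A is `C/[CH:9]=[CH:4]/[CH:7]=[CH:8]/COC`, which bears C4, C7, C8 and C9, and partner B is `[O:2]=[CH:1]CF`, which bears C1 and O2.

What can be read straight from the drawing? Partner A carries a methoxymethyl group on C8 and a methyl group on C9, and its double bonds are C8-C7 and C4-C9. Partner B carries a fluoromethyl group on C1, and its double bond is C1-O2. C8-C1 forms and C9-O2 forms, so two bonds form and a ring closes. That ring has six atoms: C8, C7, C4, C9, O2 and C1. In the drawn product C7-C4 rises to a double bond, while C8-C7, C4-C9 and C1-O2 each drop to a single bond.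

How high should the barrier be? The forecaster assumed that the fluoromethyl group would make the carbonyl a somewhat better partner. It expected the methoxymethyl group on C8 to be a weak donor at best. The forecaster judged that the substituents at both ends of the diene would stand in the way of the approach. Bringing two molecules together should then add a further cost in free energy. The forecaster inferred its figure for the barrier from these points.

What should the two forming bonds look like at the saddle point? The forecaster reasoned that the nucleophilic end of the diene would attack the electrophilic carbonyl carbon. It expected C8-C1 to lead for that reason. The carbon-oxygen bond should form later as the carbonyl oxygen swings in, and it was thought to be still long at the saddle point. Each of these two lengths was given a figure of its own.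

Where should the transition state stand on the path? The forecaster pictured one bond running ahead of the other and a ring still short of its product shape. It concluded that the transition state would be central overall.

Now to the calculation, and to the height of the step. For all that comes, unless the sentence names something else, read every energy as free energy (low modes after Grimme, 1 atm) at ωB97M-V/def2-TZVP on geometries from B3LYP-D3(BJ)/def2-SVP in the gas phase and every barrier as measured from the separated molecules. The reacting atoms of the exo transition state form a ring of six atoms, and along the path the bonds change in one stage.

The electronic climb comes first, with a barrier that comes to 16.2 kcal/mol in electronic energy above the separated molecules at B3LYP-D3(BJ)/def2-SVP in the gas phase.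

What does that electronic figure consist of? The 26.3 kcal/mol of electronic energy to distort partner A, the 15.0 kcal/mol of electronic energy to distort partner B and the electronic interaction energy of -25.1 kcal/mol between them add up to the barrier of 16.2 kcal/mol in electronic energy above the separated molecules at B3LYP-D3(BJ)/def2-SVP in the gas phase.

The step in free energy faces a barrier that comes to 39.6 kcal/mol in free energy (low modes after Grimme, 1 atm) above the separated molecules at ωB97M-V/def2-TZVP//B3LYP-D3(BJ)/def2-SVP in the gas phase. The blind forecast of 34.0 kcal/mol for the barrier in free energy (low modes after Grimme, 1 atm) above the separated molecules at ωB97M-V/def2-TZVP//B3LYP-D3(BJ)/def2-SVP in the gas phase turned out 5.6 kcal/mol too low.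

What lies beyond the saddle point? The two sides of the step stand apart by a reaction energy that comes to -9.3 kcal/mol in free energy (low modes after Grimme, 1 atm) between the separate, relaxed molecules of the two sides at ωB97M-V/def2-TZVP//B3LYP-D3(BJ)/def2-SVP in the gas phase.

Next comes the carbon-carbon contact. The optimised structure has C8-C1 measuring 2.09 Å at the transition state. The forecast of 2.10 Å for C8-C1 turned out 0.01 Å too long, which counts as a hit.

The carbon-oxygen contact is the other one in that structure, with C9-O2 measuring 2.02 Å. The forecast of 2.35 Å for C9-O2 turned out 0.33 Å too long.

For scale, the path ends with C8-C1 measuring 1.55 Å at the product end of the path and C9-O2 measuring 1.43 Å.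

The last question needs bond orders, and the bond orders are of Wiberg's kind, in the IAO basis and the charges are IAO charges, at B3LYP-D3(BJ)/def2-SVP. The saddle point has a C8-C1 bond order of 0.45 at the transition state and a C9-O2 bond order of 0.35. Around the ring the calculation has a C7-C4 bond order of 1.45, a C8-C7 bond order of 1.38 and a C4-C9 bond order of 1.41. The old carbonyl bond stands at a C1-O2 bond order of 1.43. In terms of progress, C8-C1 has made 46% of its change in bond order, and C9-O2 has made 37% of its change in bond order. On average the two forming bonds stand at 42% of their change in bond order, with a synchronicity of 0.89 at the transition state. The blind forecast that the transition state would be central holds: the saddle point is central.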